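`[CH:3]#[N+:9][O-:5].FC(F)(F)[C:1](C(F)(F)F)=[O:7]`

The ring to keep in view is the ring of five reacting atoms at the saddle point, C3, N9, O5, C1 and O7, and the reaction drawn is `[CH:3]#[N+:9][O-:5].FC(F)(F)[C:1](C(F)(F)F)=[O:7]>>FC(F)(F)[C:1]1(C(F)(F)F)[O:5][N:9]=[CH:3][O:7]1`.

The step drawn here, read from left to right, is a 1,3-dipolar cycloaddition of a nitrile oxide to a carbonyl group.

The nitrile oxide `[CH:3]#[N+:9][O-:5]` is a chain of three heavy atoms, C3, N9 and O5. C3 carries one hydrogen and a triple bond to N9. N9 bears the formal positive charge and O5 the formal negative charge, and a single bond joins these two atoms. The end atoms of the chain are C3 and O5.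

The carbonyl partner `[O:7]=[C:1](C(F)(F)F)C(F)(F)F` is a ketone, hexafluoroacetone. Its carbonyl carbon C1 bears two trifluoromethyl groups and a double bond to O7. Each of those groups holds three fluorines, and no bond inside them changes.

Now the pairing: each end of the chain goes to an end of the carbonyl group, carbon to oxygen and oxygen to carbon. Two bonds form: C3-O7 is a new bond, and O5-C1 is a new bond. C3-N9 drops to a double bond. O7-C1 drops to a single bond. N9-O5 is drawn as a single bond on both sides of the arrow. No atom leaves, and every atom of both molecules stands in the product.

The formal charges on N9 and O5 are gone in the product `FC(F)(F)[C:1]1(C(F)(F)F)[O:7][CH:3]=[N:9][O:5]1`. Its new ring runs C1, O5, N9, C3, O7 and back to C1, with C1 now bearing two ring oxygens and its two trifluoromethyl groups, and C3 bearing its hydrogen, O7 and a double bond to N9.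

B3LYP-D3(BJ)/def2-SVP, gas phase, for energies, geometries and harmonic frequencies alike; in this class two molecules meet at the saddle point, and both barriers count from the separated molecules. Vibrations keep half a quantum each even at absolute zero: the zero-point energy; its change on the way to the saddle point goes into the barrier. The barrier goes from 5.7 kcal/mol in electronic energy to 7.2 kcal/mol with zero-point energy: by +1.5 kcal/mol. In the 47 reactions counted for this class the median correction is +1.0 kcal/mol, four in five from +0.7 kcal/mol to +1.7 kcal/mol. A margin of 0.7 kcal/mol around the electronic barrier plus 1.0 kcal/mol took in at least four in five of these reactions: keep it for a further reaction. This reaction's own sum, 6.7 kcal/mol, misses the computed 7.2 kcal/mol by 0.5 kcal/mol: inside the margin.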